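`C[C:5](O)=[O:8].CN[CH2:4][OH:1]`

The forecaster pictured a single ring-shaped transition state for this step. H4 would leave C4 for C5 as a hydride, and H1 would pass from O1 to O8 as a proton. The drawn structures supply the setting. C4 carries the nitrogen of a methylamino group, H4 and O1, and O1 carries H1. C5 carries a methyl group, a hydroxyl group and a double bond to O8. Partner A is `CN[CH2:4][OH:1]`, which bears O1, H4, C4 and H1, and partner B is `C[C:5](=[O:8])O`, which bears C5 and O8. Across the step H4-C4 and H1-O1 break, C5-H4 and O8-H1 form, C4-O1 gains double-bond character and C5-O8 drops to a single bond.

The forecaster judged partner A a good giver of H4. The nitrogen lone pair beside C4 was thought to push electron density into the breaking bond and to support the new carbonyl group. Partner B should be a poor receiver. The forecaster reasoned that the hydroxyl lone pair stabilised the carbonyl group of partner B and that a tetrahedral C5 would give that stabilisation up. The methyl group on C5 should resist the incoming hydride as well. The forecaster concluded that the hydride transfer would be the hard part and that the step would be clearly uphill. It expected a barrier above that of an ordinary uncatalysed hydride transfer. On an uphill step the forecaster expected a late transition state. The forecaster expected H4-C4 to be long at that point. The forecaster judged that H1-O1 would be stretched moderately, because oxygen-hydrogen bonds were thought to stretch less at saddle points.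

The geometry of the saddle point is the natural place to begin. The path has a single stage. The reacting atoms form a ring of six atoms at the transition state, which has a single imaginary frequency of 1378i cm-1. For the carbon side of the transfer, the path opens with an H4-C4 distance of 1.11 Å at the reactant end of the path, and the saddle point then has an H4-C4 distance of 1.40 Å at the transition state. The forecast of 1.38 Å for H4-C4 was 0.02 Å too short, which counts as a hit. On the oxygen side the path opens with an H1-O1 distance of 0.97 Å at the reactant end of the path, and the saddle point then has an H1-O1 distance of 1.13 Å at the transition state. The forecast of 1.12 Å for H1-O1 was 0.01 Å too short, which counts as a hit. The two new bonds appear at the saddle point as a C5-H4 distance of 1.34 Å and an O8-H1 distance of 1.28 Å. They settle as a C5-H4 distance of 1.11 Å at the product end of the path and an O8-H1 distance of 0.97 Å.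

The energy of this arrangement is the next matter. Energies are given in electronic energy at ωB97M-V/def2-TZVP//B3LYP-D3(BJ)/def2-SVP in the gas phase, unless something else is named, and a barrier is counted from the complex of the two partners. The barrier in electronic energy above the complex of the two partners in the gas phase, always with the saddle point and the minima on both sides as optimised at B3LYP-D3(BJ)/def2-SVP, comes to 41.1 kcal/mol at B3LYP-D3(BJ)/def2-SVP, 43.7 kcal/mol at M06-2X/def2-TZVP and 45.5 kcal/mol at ωB97M-V/def2-TZVP. The blind forecast of 37.0 kcal/mol for the barrier in electronic energy above the complex of the two partners at ωB97M-V/def2-TZVP//B3LYP-D3(BJ)/def2-SVP in the gas phase was 8.5 kcal/mol too low. For the step as a whole, the calculation assigns a reaction energy in electronic energy between the minima at the two ends of the path at ωB97M-V/def2-TZVP//B3LYP-D3(BJ)/def2-SVP in the gas phase that comes to -0.9 kcal/mol. At this level and between these minima, the forecast that the step would be clearly uphill does not hold.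

How is the cost of the saddle point shared between the partners? The electronic distortion energy of partner B at B3LYP-D3(BJ)/def2-SVP in the gas phase, 20.7 kcal/mol, is smaller than that of partner A, 43.2 kcal/mol. Against this stands an electronic interaction energy of -40.3 kcal/mol between the two distorted partners at the transition state at B3LYP-D3(BJ)/def2-SVP in the gas phase. What do the frontier orbitals add? The gap from the HOMO of partner A to the LUMO of partner B at B3LYP-D3(BJ)/def2-SVP, 6.5 eV, is smaller than the gap from the HOMO of partner B to the LUMO of partner A at B3LYP-D3(BJ)/def2-SVP, 9.1 eV.

How the charge is distributed comes next. By bond order is meant the Wiberg bond order in the IAO basis, by charge the IAO charge, at B3LYP-D3(BJ)/def2-SVP. Partner A has given up 0.26 e of charge at the transition state, and partner B has taken up 0.26 e of charge at the transition state. The carbon that parts with H4 appears as C4 with a charge of 0.07 e at the reactant end of the path and then as C4 with a charge of 0.23 e at the transition state. The receiving carbon appears as C5 with a charge of 0.54 e at the reactant end of the path and then as C5 with a charge of 0.43 e at the transition state.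

How far have the bonds come at the saddle point? Along the path H4-C4 and H1-O1 change together, and along the path C5-H4 and O8-H1 change together. For the two bonds that break, the bond order of H4-C4 at the transition state, 0.43, is smaller than that of H1-O1, 0.51. For the two that form, the bond order of O8-H1 at the transition state, 0.37, is smaller than that of C5-H4, 0.48. The two carbon-oxygen bonds show C4-O1 with a bond order of 1.23 at the transition state and C5-O8 with a bond order of 1.30. H4-C4 has made 53% of its change in bond order, and H1-O1 has made 39% of its change in bond order. C5-H4 has made 52% of its change in bond order, and O8-H1 has made 43% of its change in bond order. On average the four forming and breaking bonds stand at 47% of their change in bond order, with a synchronicity of 0.92 at the transition state. The blind forecast that the transition state would be late does not hold: the transition state is central.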